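What did the forecaster have to work with? Only the drawn structures, the list of bonds that change, and the question. It had no energy, no optimised geometry and no bond order. The reactant is `[H]/N=[CH:9]\[N+:4](=[CH2:3])[CH2-:5]` and the product is `[H]/N=[CH:9]\[CH2:5][N:4]=[CH2:3]`.

What do the drawings alone say? In the reactant N4 carries a formal positive charge and has three carbon neighbours: C3 by a double bond, C5 with its formal negative charge, and C9 of the imine group. In the product no atom carries a formal charge, and C5 sits between C9 and N4. Between the two drawings C5-C9 forms and C9-N4 breaks. The three reacting atoms C5, C9 and N4 form a ring of three atoms at the transition state.

How high did the forecaster think the barrier would be? The forecaster reasoned that a shift of a group from one atom to its neighbour is electronically disfavoured in a closed-shell array (mistaken as a general rule: the penalty arises in carbanions and ylides, while closed-shell carbocations make such shifts easily). It expected this to push the barrier above that of an ordinary nucleophilic addition. The forecaster argued that the migrating carbon belongs to an imine whose pi system could take up electron density, and that the lone pair on the imine nitrogen should soften the cost of partly breaking the bond at C9. The forecaster concluded that the barrier should stay below what a saturated alkyl group would need for the same shift.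

What look did it give the transition state? The forecaster thought that three-centre shifts are compact, and that the migrating carbon should sit about equally distant from the atom it leaves and the atom it joins. It expected the forming bond to be slightly the longer of the two partial bonds. The forecaster pictured both bonds as comparable in their degree of completion, so it expected a central transition state.

The energies are electronic energies at B3LYP-D3/TZVP in the gas phase, each side as the set optimised it: the energies and the saddle point come from the RGD1 data set, which assigned the saddle point to this reaction with a trained classifier and reports no path followed from it at a DFT level. Ours are the bond orders (Wiberg, IAO basis) and the IAO charges, at B3LYP-D3(BJ)/def2-SVP on the set's geometries.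

Where does C9 sit in the three-atom ring? The optimised saddle point has a C5-C9 distance of 1.91 Å at the transition state. On this forming bond: the forecast of 2.02 Å for C5-C9 was 0.11 Å too long, which counts as a hit. Toward the nitrogen, the same structure shows a C9-N4 distance of 1.64 Å. The forecast of 1.92 Å for C9-N4 was 0.28 Å too long.

How far has each bond come in bond order? The analysis finds C5-C9 with a bond order of 0.45 and C9-N4 with a bond order of 0.61. As shares of the change: C5-C9 stands at 46% of its change in bond order, and C9-N4 stands at 36% of its change in bond order. On average the two forming and breaking bonds stand at 41% of their change in bond order. As to the position of the saddle point, the blind forecast that the transition state would be central holds: the saddle point is central.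

What of the other two bonds at N4? At the saddle point there is C5-N4 with a bond order of 1.18 at the transition state and C3-N4 with a bond order of 1.59.

How do the two sides stand in energy? The calculation gives a reaction energy of -34.6 kcal/mol. The way back has a reverse barrier of 63.3 kcal/mol above the product.

How high is the forward climb? It comes out as a 28.7 kcal/mol barrier above the reactant. For this energy, the blind forecast of 24.0 kcal/mol for the barrier was 4.7 kcal/mol too low.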